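Question: in the step `N#CC[N:7]=[N+:3]=[N-:9].C[C:4]1=[C:6](C)C(=O)OC1=O>>C[C@:4]12C(=O)OC(=O)[C@@:6]1(C)[N:9]=[N:3][N:7]2CC#N`, which bonds have to be made and broken, between which labelled atoms, and what sits at those atoms?

As drawn, from left to right, this step is a 1,3-dipolar cycloaddition of an azide to an alkene.

Two bonds have to be made, N7-C4 and N9-C6. The drawing breaks no atom pair apart outright; N7-N3 drops to a single bond, and C4-C6 drops to a single bond.

The azide `N#CC[N:7]=[N+:3]=[N-:9]` is a chain of three nitrogens, N7, N3 and N9, with a positive formal charge on N3 and a negative formal charge on N9. N7 carries a methylene group, and the methylene carbon carries the cyano group. N9 is the open end of the chain and bears no substituent.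

The partner `C[C:4]1=[C:6](C)C(=O)OC1=O` is dimethylmaleic anhydride, a ring of five atoms made up of C4, C6, two carbonyl carbons and one ring oxygen, with a double bond between C4 and C6. C4 carries a methyl group and one of the carbonyl carbons; C6 carries the other methyl group and the other carbonyl carbon.

The product `C[C@:6]12[N:9]=[N:3][N:7](CC#N)[C@@:4]1(C)C(=O)OC2=O` is one molecule with two rings of five atoms that share C4-C6: the anhydride ring and a new triazoline ring of C4, N7, N3, N9 and C6. The formal charges on N3 and N9 are absent on this side. C4 and C6 are each bonded to four non-hydrogen atoms, and both are drawn as stereocentres.

The two levels differ in how the energy is computed, not in the structures: the geometries are those of B3LYP-D3(BJ)/def2-SVP; a reaction energy is the difference between the separate, relaxed molecules of the two sides; all energies are electronic energies in the gas phase. At M06-2X/def2-TZVP this step's reaction energy is -18.9 kcal/mol; at ωB97M-V/def2-TZVP it is -23.2 kcal/mol: a shift of -4.3 kcal/mol. For this class (636 counted steps), the median shift is -3.4 kcal/mol and eight of ten fall between -4.0 kcal/mol and -2.8 kcal/mol; this step is among those counted and lies under that span. Given a further step of the class, the estimate of the reaction energy at ωB97M-V/def2-TZVP is the value at M06-2X/def2-TZVP less 3.4 kcal/mol, with a margin of 0.6 kcal/mol, that span's farthest reach from its median; such a margin covers the move from one level to the other and says nothing of the error left at the second. This step by the rule: -18.9 kcal/mol less 3.4 kcal/mol comes to -22.3 kcal/mol; the value computed at ωB97M-V/def2-TZVP is -23.2 kcal/mol, a gap of 0.9 kcal/mol, outside the margin.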